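Notes to self on the ring closure `C[C:5](=[O:7])[C:8](C(F)(F)F)=[C:3]=[O:6].C[CH:2]=[O:4]>>C[C:5]1=[C:8](C(F)(F)F)[C:3](=[O:6])[O:4][C@H:2](C)[O:7]1`. What the forecaster could see: the drawn structures, the list of bonds that change, the level and the medium. What it could not see: any energy, any length, any bond order from the calculation.

Reading the drawing. Partner A is `C[C:5](=[O:7])[C:8](=[C:3]=[O:6])C(F)(F)F`, which bears C3, C5, O6, O7 and C8, and partner B is `C[CH:2]=[O:4]`, which bears C2 and O4. O7-C2 forms and C3-O4 forms, so a six-membered ring closes in the product `C[C:5]1=[C:8](C(F)(F)F)[C:3](=[O:6])[O:4][C@H:2](C)[O:7]1`. Within the drawn structures, C5-C8 rises to a double bond. O7-C5 drops to a single bond, and so does C8-C3, and so does C2-O4. The trifluoromethyl group stands on C8, and each molecule carries a methyl group next to its carbonyl carbon.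

Now the forecast, kept short. The forecaster reasoned that O4 would attack the central ketene carbon C3 as the nucleophilic end of the aldehyde. It expected the closure between O7 and C2 to come behind that attack. The forecaster thought that the trifluoromethyl group should pull electron density out of the four-atom chain, and that this should make C3 a better acceptor and ease the climb. It expected the methyl group of the aldehyde to have effects that would largely cancel. To the forecaster the whole class of reaction should be facile, and its guessed barrier was chosen accordingly. For the geometry, it expected the C3-O4 contact to be the tighter of the two and the O7-C2 contact to be much longer. The forecaster argued that making two new single bonds should release considerable energy, and that the ring should still be open on the O7-C2 side at the saddle point. Its final call was that the transition state would be early.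

On to the optimised saddle point, geometry first. For the contact at the ketene carbon the structure has a C3-O4 distance of 2.03 Å at the transition state. The forecast of 1.98 Å for C3-O4 is 0.05 Å shorter than the calculated value and counts as a hit. The other closing contact comes out as an O7-C2 distance of 2.27 Å. On this second length, the forecast of 2.55 Å for O7-C2 is 0.28 Å longer than the calculated value. For reference, the finished ring has a C3-O4 distance of 1.38 Å at the product end of the path and an O7-C2 distance of 1.43 Å.

Next question: how far have the bonds come at that point? A convention to write down once: bond orders are Wiberg bond orders in the IAO basis and charges are IAO charges, at B3LYP-D3(BJ)/def2-SVP. In these terms, C3-O4 has made 24% of its change in bond order at the transition state, and O7-C2 has made 12% of its change in bond order. Averaged, the two forming bonds have made 18% of their change in bond order on average. Charge moves between the two molecules as well: partner A has taken up 0.11 e of charge at the transition state. As to where the saddle point lies on the path, the blind forecast that the transition state would be early holds: the saddle point is early.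

Last, how high is the climb? Convention for the energies: barriers are counted from the separated molecules; unless something else is named they are given in electronic energy, in the gas phase, at ωB97M-V/def2-TZVP//B3LYP-D3(BJ)/def2-SVP. Start with the splitting at the geometry level, where the 13.9 kcal/mol of electronic energy to distort partner A, the 1.3 kcal/mol of electronic energy to distort partner B and the electronic interaction energy of -16.1 kcal/mol between them add up to the barrier of -0.9 kcal/mol in electronic energy above the separated molecules at B3LYP-D3(BJ)/def2-SVP in the gas phase. The overall change from the reactants to the ring is a reaction energy of -32.7 kcal/mol in electronic energy between the separate, relaxed molecules of the two sides at ωB97M-V/def2-TZVP//B3LYP-D3(BJ)/def2-SVP in the gas phase. With the refined energies the calculation finds a barrier of 3.8 kcal/mol in electronic energy above the separated molecules at ωB97M-V/def2-TZVP//B3LYP-D3(BJ)/def2-SVP in the gas phase. Against that number, the blind forecast of 14.0 kcal/mol for the barrier in electronic energy above the separated molecules at ωB97M-V/def2-TZVP//B3LYP-D3(BJ)/def2-SVP in the gas phase lies 10.2 kcal/mol over the calculated value.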